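`N#C[c:1]1[cH:9][cH:6]o[cH:3]1.COC(=O)[C:8](SC)=[CH2:2]`

The ring in which the bonds change counts six reacting atoms at the saddle point, C3, C1, C9, C6, C8 and C2, and the step is `N#C[c:1]1[cH:9][cH:6]o[cH:3]1.COC(=O)[C:8](SC)=[CH2:2]>>COC(=O)[C@@:8]1(SC)[C@@H:6]2O[C@@H:3]([C:1](C#N)=[CH:9]2)[CH2:2]1`. As drawn, from left to right, this step is a Diels-Alder reaction.

Reading the structures: `N#C[c:1]1[cH:9][cH:6]o[cH:3]1` is a five-membered ring with one oxygen, and that oxygen stands between C3 and C6. The cyano group is on C1, which is bonded to C3 and C9, and C9 is bonded to C6. In `[CH2:2]=[C:8](SC)C(=O)OC`, C8 carries the ester group and the methylthio group, and C2 is the methylene end of the double bond C8-C2. Two bonds form, C6-C8 and C3-C2. C1-C3, C6-C9 and C8-C2 each drop to a single bond, and C9-C1 rises to a double bond. The ring oxygen ends up as a bridge between C3 and C6, and the cyano group stays on C1, now on the new double bond.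

The saddle point and the minima on both sides were optimised at B3LYP-D3(BJ)/def2-SVP in the gas phase, and each further level is a single point on those geometries. In the calculation the saddle point is endo, with the methoxycarbonyl group as reference group, and s-cis.

Open points for later: how high is the barrier at the geometry's own level? What does each other level give for this same saddle point? What happens to the reaction energy? How far does each barrier stand from the one at the geometry's own level?

Energies are given in electronic energy at B3LYP-D3(BJ)/def2-SVP in the gas phase and a barrier is counted from the separated molecules, unless something else is named. For this step the calculation gives a 13.6 kcal/mol barrier at B3LYP-D3(BJ)/def2-SVP in the gas phase, in electronic energy, above the separated molecules.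

Now the single points, in my own order of names. The same saddle point carries an 18.1 kcal/mol barrier at M06-2X/6-31G(d)//B3LYP-D3(BJ)/def2-SVP in the gas phase, in electronic energy, above the separated molecules. The next single point comes with an 18.9 kcal/mol barrier at ωB97X-D/def2-SVP//B3LYP-D3(BJ)/def2-SVP in the gas phase, in electronic energy, above the separated molecules. Keeping that name and changing only the basis set, the step has a 20.6 kcal/mol barrier at ωB97X-D/6-311+G(d,p)//B3LYP-D3(BJ)/def2-SVP in the gas phase, in electronic energy, above the separated molecules.

Now the reaction energies for forming `COC(=O)[C@]1(SC)C[C@H]2O[C@@H]1C=C2C#N`, with the levels in the same order. The geometry's own level gives a reaction energy of -9.6 kcal/mol at B3LYP-D3(BJ)/def2-SVP in the gas phase, in electronic energy, between the separate, relaxed molecules of the two sides. The first single point has a reaction energy of -14.5 kcal/mol at M06-2X/6-31G(d)//B3LYP-D3(BJ)/def2-SVP in the gas phase, in electronic energy, between the separate, relaxed molecules of the two sides. Next in line stands a reaction energy of -14.5 kcal/mol at ωB97X-D/def2-SVP//B3LYP-D3(BJ)/def2-SVP in the gas phase, in electronic energy, between the separate, relaxed molecules of the two sides. The final single point closes this part with a reaction energy of -13.2 kcal/mol at ωB97X-D/6-311+G(d,p)//B3LYP-D3(BJ)/def2-SVP in the gas phase, in electronic energy, between the separate, relaxed molecules of the two sides.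

Last, the shift of each barrier against the geometry's own level, again in that order. From B3LYP-D3(BJ)/def2-SVP to M06-2X/6-31G(d)//B3LYP-D3(BJ)/def2-SVP the barrier, counted from the separated molecules, rises by 4.5 kcal/mol; both barriers are in electronic energy in the gas phase. For the next single point, from B3LYP-D3(BJ)/def2-SVP to ωB97X-D/def2-SVP//B3LYP-D3(BJ)/def2-SVP the barrier, counted from the separated molecules, rises by 5.3 kcal/mol; both barriers are in electronic energy in the gas phase. And for the final one, from B3LYP-D3(BJ)/def2-SVP to ωB97X-D/6-311+G(d,p)//B3LYP-D3(BJ)/def2-SVP the barrier, counted from the separated molecules, rises by 7.0 kcal/mol; both barriers are in electronic energy in the gas phase.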